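The six-membered ring of `COC(=O)[c:11]1[n:10][n:7][cH:4][n:1][n:9]1` holds four nitrogen atoms and two carbon atoms. C11 carries the ester group and C4 carries a hydrogen. N9 and N10 flank C11, while N1 and N7 flank C4. In `C[C:2]#[C:3]C=O` a triple bond joins C2, which carries the methyl group, to C3, which carries the aldehyde group. The step under discussion is drawn as `COC(=O)[c:11]1[n:10][n:7][cH:4][n:1][n:9]1.C[C:2]#[C:3]C=O>>COC(=O)[C@@:11]12[N:10]=[N:7][C@@H:4]([N:1]=[N:9]1)[C:3](C=O)=[C:2]2C`. The step drawn here, read from left to right, is a Diels-Alder reaction of an azine with an alkyne. Two bonds form, C11-C2 and C4-C3, and the ester group and the methyl group therefore stand at the two ends of C11-C2. In the drawn product `COC(=O)[C@:11]12[N:9]=[N:1][C@H:4]([N:7]=[N:10]1)[C:3](C=O)=[C:2]2C`, C2 and C3 bridge the ring carbons C11 and C4. Bond orders are Wiberg bond orders in the IAO basis.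

What might be anticipated from these structures alone? The forecaster assumed that the nitrogen-rich ring would act as the electron-poor partner, with the alkyne having to donate. The forecaster reasoned that the aldehyde group would drain electron density from the triple bond. It judged that the methyl group on C2 would give back only a little. The forecaster argued that an alkyne would be stiffer and harder to distort than an alkene. A barrier above that of a simple electron-rich alkene with this ring was expected on these counts. The forecaster reasoned that the ester group and the methyl group would both bear on the C11-C2 contact. The forecaster expected C4-C3 to be easier to approach and to change before C11-C2. The forecaster concluded that the transition state should be central in bond formation. It expected a single concerted stage through one transition state, with no intermediate.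

Energies are given in electronic energy at B3LYP-D3(BJ)/def2-SVP in the gas phase and a barrier is counted from the complex of the two partners, unless something else is named. The distances to watch are those between C11 and C2 and between C4 and C3. In the calculation, 3% into the stretch of the path in which the bonds change, the electronic energy at B3LYP-D3(BJ)/def2-SVP in the gas phase stands at 14.2 kcal/mol above the complex of the two partners; C11-C2 is 2.77 Å long (bond order 0.05), C4-C3 is 2.56 Å long (0.07).

Where does the transition state lie? The transition state comes at 39% of the stretch of the path in which the bonds change. For the height of this saddle point, the calculation gives a barrier of 24.0 kcal/mol above the complex of the two partners, in electronic energy at ωB97M-V/def2-TZVP//B3LYP-D3(BJ)/def2-SVP in the gas phase. Beside it stands a barrier of 21.1 kcal/mol above the complex of the two partners, in electronic energy at B3LYP-D3(BJ)/def2-SVP in the gas phase. The blind forecast of 23.0 kcal/mol for the barrier in electronic energy above the complex of the two partners at B3LYP-D3(BJ)/def2-SVP in the gas phase proved 1.9 kcal/mol too high, which counts as a hit. Regarding the place of the transition state, the blind forecast that the transition state would be central does not hold: early or late is judged here by the bond orders: on average the two forming bonds have come 28% of their way at the transition state (early under 40%, late over 60%), which makes it early; the place on the way, in per cent of the stretch, is a second measure.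

Which of C4-C3 and C11-C2 changes first along the path? The blind forecast that C4-C3 would change before C11-C2 along the path stays open: the calculation does not settle it. The forecast that the path would run in one stage holds: the path has a single stage.

For C11-C2 and C4-C3 the calculation then shows that 99% into the stretch of the path in which the bonds change, the electronic energy at B3LYP-D3(BJ)/def2-SVP in the gas phase stands at 23.2 kcal/mol below the complex of the two partners; C11-C2 is 1.61 Å long (bond order 0.94), C4-C3 is 1.52 Å long (0.98). From the point at 99% of that stretch the energy has 11.6 kcal/mol yet to fall to the minimum at the product end of the path. The step has a reaction energy that comes to -34.8 kcal/mol between the minima at the two ends of the path, in electronic energy at B3LYP-D3(BJ)/def2-SVP in the gas phase.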